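What did the forecaster have in front of it? The two drawn structures, the list of bonds that change, and the question. No energy, no distance, no bond order. I start from the same place.

The reactant is `C=[C:6]([C:5](C)=O)/[CH:1]=[CH:3]\O`. The product is `C=[C:6]=[CH:1][C@H:3](O)[C:5](C)=O`. I read the labels. C5 is the carbonyl carbon of the acetyl group, and it sits on C6. C6 also carries a methylene end and is joined to C1. C1 is joined to C3, and C3 bears the hydroxyl group. In the product the acetyl group sits on C3. So C5-C6 breaks and C5-C3 forms. No hydrogen moves. The reacting atoms C5, C6, C1 and C3 make a ring of four atoms at the saddle point.

Now the forecaster's line of thought. The forecaster reasoned that the hydroxyl group would push electron density toward C3, and so mistook C3 for the enol's nucleophilic carbon, which is C1. It reasoned that the carbonyl group would make C5 the electrophilic partner. On that mistaken view of C3, the new bond should then look like an enol adding to a ketone within one molecule. The forecaster thought that the methylene end on C6 could take up the electrons released when C5 leaves, which is probably mistaken, as the methylene π orbital is orthogonal to the C5-C6 bond. These features were expected to ease the migration. Against that, the forecaster argued that the small ring and the opening of angles at C6 and C1 would cost energy. It expected an orbital penalty for a shift of this kind as well. The barrier guessed from this balance should therefore be that of an assisted shift. For the geometry, the forecaster pictured C5 roughly midway between its old and its new partner. It expected a central transition state.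

I go to the geometry. In the reactant the optimised structure has C5-C6 measuring 1.50 Å at the reactant end of the path. At the saddle point I find C5-C6 measuring 1.92 Å at the transition state. On this bond, the forecast of 2.00 Å for C5-C6 was 0.08 Å too long, which counts as a hit. Next the new bond. The saddle point shows C5-C3 measuring 1.93 Å. The forecast of 2.05 Å for C5-C3 was 0.12 Å too long, which counts as a hit. For reference, the finished bond appears as C5-C3 measuring 1.54 Å at the product end of the path.

How far has each bond come? One convention before I go on: by bond order is meant the Wiberg bond order in the IAO basis, by charge the IAO charge, at B3LYP-D3(BJ)/def2-SVP. The calculation finds a C5-C3 bond order of 0.49 at the transition state and a C5-C6 bond order of 0.47. In terms of progress, on average the two forming and breaking bonds stand at 54% of their change in bond order. The migration comes with a synchronicity of 0.98 at the transition state. As for where the saddle point lies, the blind forecast that the transition state would be central holds: this is a central transition state.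

Now the energy. I fix the convention: energies are given in electronic energy at M06-2X/def2-TZVP//B3LYP-D3(BJ)/def2-SVP in the gas phase, unless something else is named, and a barrier is counted from the minimum at the reactant end of the path. I take the product side before the climb. The step carries a reaction energy of 20.1 kcal/mol in electronic energy between the minima at the two ends of the path at M06-2X/def2-TZVP//B3LYP-D3(BJ)/def2-SVP in the gas phase. Then the height of the saddle point, with three functionals on one geometry: keeping the structures of the saddle point and of the minima on both sides as B3LYP-D3(BJ)/def2-SVP gave them, the barrier in electronic energy above the minimum at the reactant end of the path in the gas phase is 87.1 kcal/mol at B3LYP-D3(BJ)/def2-SVP, 84.1 kcal/mol at ωB97M-V/def2-TZVP and 83.3 kcal/mol at M06-2X/def2-TZVP. Against that last value, the blind forecast of 39.0 kcal/mol for the barrier in electronic energy above the minimum at the reactant end of the path at M06-2X/def2-TZVP//B3LYP-D3(BJ)/def2-SVP in the gas phase was 44.3 kcal/mol too low.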